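Read from the drawing `CO[C:7]([O:9][CH2:8][C:1](c1ccc([N+](=O)[O-])cc1)=[CH2:3])=[S:5]>>CO[C:7](=[O:9])[S:5][CH2:3][C:1](c1ccc([N+](=O)[O-])cc1)=[CH2:8]`, the groups at the reacting atoms are a methoxy group on C7 and a para-nitrophenyl ring on C1. As drawn, from left to right, this step is a concerted [3,3] rearrangement of an O-allylic thiono compound to the S-allylic thiolo compound. In the reactant, C7 holds S5 by a double bond, and it holds O9 and the oxygen of the methoxy group by single bonds. O9 links C7 to the methylene carbon C8, and C8 is bonded to C1. Besides the aryl ring and C8, C1 carries a double bond to the terminal methylene carbon C3. The atoms S5, C7, O9, C8, C1 and C3 make up an open chain of six atoms, with a double bond at each end. The bond S5-C3 forms between the two ends of this chain, and O9-C8 breaks in the middle of it. C7-O9 rises to a double bond, and S5-C7 drops to a single bond. On the carbon side, C8-C1 rises to a double bond, and C1-C3 drops to a single bond. At the saddle point the six reacting atoms form a ring, in the chair shape. What is new in the product is a carbonyl group at C7, with O9 as its oxygen, and a sulfur bridge from C7 to C3, with C8 as the terminal methylene carbon. Counted from the reactant at its lowest located minimum: electronic energies, gas phase, geometries from B3LYP-D3(BJ)/def2-SVP throughout. From B3LYP-D3(BJ)/def2-SVP to B3LYP-D3(BJ)/def2-TZVP this step's barrier goes from 26.3 kcal/mol to 24.9 kcal/mol: by -1.4 kcal/mol. Eight of ten of the 201 steps of its class computed alike show a move between -2.1 kcal/mol and -0.8 kcal/mol, with a median of -1.4 kcal/mol: this step lies inside that span. The barrier at B3LYP-D3(BJ)/def2-TZVP of a next step computed alike is estimated by its barrier at B3LYP-D3(BJ)/def2-SVP with the class's median added, give or take 0.7 kcal/mol: in the class itself that held for eight of ten or more of the steps. If nothing is added, this step's barrier at B3LYP-D3(BJ)/def2-SVP is 1.4 kcal/mol off the one at B3LYP-D3(BJ)/def2-TZVP; the class's median added gives a sum of 24.9 kcal/mol, 0.0 kcal/mol away: within the allowance. This step belongs to the 201 steps counted.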